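Student: When someone quotes "the barrier" for this step, which number do they mean?

Tutor: Look at the structures before any number. Here is the step as drawn: `c1c([CH:1]=[O:2])c([C@]2(C)CCCC(C)(C2=O)C)cc(O)c1C(C)C.[C:6]([C@H]1[N:11]([C:9]2=[CH:8]CCCC2)CCC1)(=O)[OH:10]>>[C:6]([C@@H]1CCC/[N+:11]1=[C:9]1/[C@H:8](CCCC1)[C@H:1](c1cc(C(C)C)c(O)cc1[C@@]1(CCCC(C1=O)(C)C)C)[OH:2])(=O)[O-:10]`

C1 is the aldehyde carbon of the substrate, with O2 on it, and it sits on a benzene ring. The neighbouring ring carbon bears a six-membered ketone ring. C8 and C9 belong to the cyclohexanone proline enamine: they are the two doubly bonded carbons of its six-membered ring. C9 carries N11, the nitrogen of a five-membered ring. The ring carbon next to N11 carries the acid group, which holds C6, O10 and H10.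

The step is an addition of a proline enamine to an aldehyde.

Across the arrow, C1-C8 forms, O2-H10 forms and H10-O10 breaks. C1-O2 falls to a single bond, C9-C8 drops to a single bond, and N11-C9 rises to a double bond. The product has a positive formal charge on N11 and a negative one on O10.

So how high is the saddle point of this step? To which kind of energy does that height belong, and from where is it counted?

Let us fix the terms: the zero is the isolated molecules, with gas-phase electronic energy, where nothing else is named. Energies and geometries rest on OrbMol v2 (a neural network potential). The step has a 7.2 kcal/mol barrier, in electronic energy, above the separated molecules. The barrier is that of a single initial conformer.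

Now the kind of energy. What happens on the move to free energy? The barrier measured from the separate molecules climbs by 16.8 kcal/mol when free energy (298 K, 1 atm, low modes treated after Grimme) replaces electronic energy. The treatment of low modes after Grimme gives each vibration an entropy between that of a harmonic oscillator and that of a free rotor, nearer the rotor the softer the vibration, while zero-point energy and enthalpy stay harmonic. In free energy the step has a 24.0 kcal/mol barrier, in free energy, above the isolated molecules.

Next, from where is the barrier counted? The electronic barrier is 10.2 kcal/mol higher from the partners' complex than from the isolated molecules. The electronic figure on this second count is a 17.4 kcal/mol barrier, in electronic energy, above the two partners' complex. The free-energy figure on the same count is an 18.8 kcal/mol barrier, in free energy, above the complex of the two partners.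

The step has a reaction energy of -1.5 kcal/mol, in electronic energy, between the two end minima (counted from the reactants' complex, not from the separated molecules). The potential stands in for ωB97M-V in def2-TZVPD. One shift fitted to DFT on similar steps lowered the energy of the saddle point by three tenths of a kcal/mol. Zero-point energy is left out of the electronic energies, and a hydrogen moves in this step.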